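What can be read off the structures before any number is asked for? The reactant `[CH3:1][CH2:6][C@@H:9](C)NC=O` has a stereogenic carbon, C9, that carries four different things: a methyl group, the nitrogen of a formamide group, the hydrogen H9, and the methylene carbon C6. C6 in turn carries the terminal methyl carbon C1. With labels, the step is `C[C@@H:9](NC=O)[CH2:6][CH3:1]>>[CH4:1].C[C:9](N[CH+][O-])=[CH2:6]`. The drawn structures demand four changes among the reacting atoms. C1-C6 breaks and C9-H9 breaks. C1-H9 forms, which makes methane, `[CH4:1]`. C6-C9 rises to a double bond in the partner product `[CH2:6]=[C:9](C)N[CH+][O-]`, where the nitrogen still sits on C9. The formamide's carbon-oxygen double bond is drawn there as a charge-separated single bond, which is only a resonance form of the same group. The reacting atoms C1, C6, C9 and H9 make a ring of four in the transition state.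

What would one expect from this alone? The forecaster reasoned that two strong and unpolarised bonds must be given up across a four-membered array, with nothing placed to assist the carbon-carbon cleavage. It thought that the nitrogen on C9 should help somewhat as H9 leaves, so that the cost would stay in the range usual for unassisted gas-phase eliminations of this type. The forecaster judged C1-C6 to be the weaker of the two breaking bonds and expected it to stretch ahead of C9-H9. The forecaster pictured the hydrogen transfer as completing late, so it expected a late transition state. The path was nonetheless expected to run in one stage.

Which conventions must be fixed before any value can be trusted? On energies, what follows is electronic energy at B3LYP-D3(BJ)/def2-SVP in the gas phase wherever nothing else is named, with each barrier counted from the minimum at the reactant end of the path. On the bonds, bond orders are Wiberg bond orders in the IAO basis and charges are IAO charges.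

Where do the four atoms stand near the reactant end of the stretch? The calculation finds that at 4% of the stretch of the path in which the bonds change the electronic energy at B3LYP-D3(BJ)/def2-SVP in the gas phase is 62.0 kcal/mol above the minimum at the reactant end of the path, with C1-H9 at 2.33 Å (bond order 0.01), C9-H9 at 1.10 Å (0.82), C1-C6 at 1.89 Å (0.98).

How high is the top? The calculation gives a barrier of 114.5 kcal/mol in electronic energy above the minimum at the reactant end of the path at B3LYP-D3(BJ)/def2-SVP in the gas phase. A second functional on the same geometry gives a barrier of 119.8 kcal/mol in electronic energy above the minimum at the reactant end of the path at ωB97M-V/def2-TZVP//B3LYP-D3(BJ)/def2-SVP in the gas phase. On the height: the blind forecast of 80.0 kcal/mol for the barrier in electronic energy above the minimum at the reactant end of the path at B3LYP-D3(BJ)/def2-SVP in the gas phase came out 34.5 kcal/mol too low.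

Where on the stretch does that top lie? The calculation shows that the transition state lies at 48% of the stretch of the path in which the bonds change. On its position: the blind forecast that the transition state would be late does not hold: judged by how far the bond changes have come, the transition state is central.

What has to be known next is the sequence of the bond changes. For the carbon-carbon bond and the new bond to hydrogen, the calculation finds that along the path C1-C6 changes before C1-H9. On the two breaking bonds: the blind forecast that C1-C6 would change before C9-H9 along the path has the bond lengths leaning in its favour: near the reactant end they put C1-C6 ahead, though the bond orders there do not, and the lead is not wide enough on every measure for a firm call. On the number of stages: the forecast that the path would run in one stage holds: along the path the bonds change in one stage.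

What remains to look at is the product end, where methane should be recognisable by its new bond and by its distance from C6. The calculation finds that at 100% of the stretch of the path in which the bonds change the electronic energy at B3LYP-D3(BJ)/def2-SVP in the gas phase is 54.5 kcal/mol above the minimum at the reactant end of the path, with C1-H9 at 1.07 Å (bond order 0.85), C9-H9 at 2.13 Å (0.00), C1-C6 at 2.35 Å (0.03).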